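Exam question: for the step `[H]/N=C\[N+:4](C)([O-:7])[CH3:6]>>[H]/N=C\[N:4](C)[O:7][CH3:6]`, how large is the barrier in two kinds of calculation, how does this step stand among its class, and what is to be allowed for on a next step of that class?

What changes in this step is this: a carbon-oxygen bond forms and a carbon-nitrogen bond breaks; the class of this step holds steps that start from one molecule, taken from a public data set and computed anew, that share one pattern of such changes with it. Membership goes by the changing bonds and by which of them share an atom, not by what else the molecule bears; the largest member has 10 non-hydrogen atoms.

Four groups sit on N4 as drawn: O7, the methyl carbon C6, a further methyl group and an iminomethyl group. The carbon of that iminomethyl group bears one hydrogen and is double-bonded to a nitrogen that bears one hydrogen. N4 carries the formal positive charge and O7 the formal negative charge, and O7 is bonded to N4 alone. C6 bears three hydrogens, and its one bond to a heavy atom runs to N4. The molecule is an open chain with no ring. The methyl group of C6 passes from N4 to O7: C6-O7 forms and C6-N4 breaks. In the product `[H]/N=C\[N:4](C)[O:7][CH3:6]`, the new bond is C6-O7: O7 now bears C6 and N4 and has no formal charge, and N4 bears three groups, O7, the other methyl group and the iminomethyl group, also with no formal charge.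

Counted from the minimum at the reactant end of the path: electronic energies, gas phase, geometries from B3LYP-D3(BJ)/def2-SVP throughout. The barrier of this step: 58.8 kcal/mol at M06-2X/def2-TZVP; 56.7 kcal/mol at ωB97M-V/def2-TZVP; the move, -2.1 kcal/mol. For that change the class's median is -2.1 kcal/mol over 145 steps computed alike; eight of ten lie between -3.2 kcal/mol and +0.1 kcal/mol; this step lies inside that span. Here the allowance outweighs the class's median move, -2.1 kcal/mol; what carries over to a next step computed alike is the barrier at M06-2X/def2-TZVP plus the class's median, with an allowance of 2.2 kcal/mol, as an estimate of the barrier at ωB97M-V/def2-TZVP: of the steps counted, eight of ten or more bear that out. Taken as it is, this step's barrier at M06-2X/def2-TZVP misses the one at ωB97M-V/def2-TZVP by 2.1 kcal/mol; the class's median added gives a sum of 56.7 kcal/mol, 0.0 kcal/mol away: within the allowance. This step is itself among the 145 steps counted.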